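`[H]/N=[C:4]([CH:5]=C)\[C:8](C)=[C:7](\N)O`

We start with the bonds, because they define the job. C7-C5 forms and C4-C5 breaks, which means the vinyl carbon C5 leaves C4 and ends up on C7. Let us write the reactant on the board, `[H]/N=[C:4]([CH:5]=C)\[C:8](C)=[C:7](\N)O`, and beside it the product, `C=[CH:5][C:7](N)(O)[C:8](C)=[C:4]=N`. In the reactant C4 is the imine carbon; it carries the vinyl group through C5 and is joined to C8, the carbon with the methyl group. C8 in turn is doubly bonded to C7, which holds the amino and the hydroxyl group. Across the arrow, C4-C8 rises to a double bond and C7-C8 drops to a single bond. In the product C7 has four single bonds, and C4 stands between two double bonds, one to nitrogen and one to C8.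

Now we look at the atoms that take part: C4, C5, C7 and C8. At the saddle point the reacting atoms form a ring of four atoms, with C5 on its way across from C4 to C7.

We optimise the saddle point and the minima on both sides at B3LYP-D3(BJ)/def2-SVP; every other level is a single point on those structures. Before any energy goes on the board we fix our convention: unless something else is named, an energy here is an electronic energy at B3LYP-D3(BJ)/def2-SVP in the gas phase, and a barrier is counted from the minimum at the reactant end of the path.

What is open for us? How high is the barrier of this vinyl shift? And how does that number differ when we change the level while we keep the structures?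

We take the shifts one level after another. To begin, going from B3LYP-D3(BJ)/def2-SVP to B3LYP/def2-SVP//B3LYP-D3(BJ)/def2-SVP, in electronic energy in the gas phase, moves the barrier, counted from the minimum at the reactant end of the path, by 0.3 kcal/mol, which counts as about the same. Next, going from B3LYP-D3(BJ)/def2-SVP to M06-2X/def2-TZVP//B3LYP-D3(BJ)/def2-SVP, in electronic energy in the gas phase, raises the barrier, counted from the minimum at the reactant end of the path, by 4.0 kcal/mol. For the remaining level, going from B3LYP-D3(BJ)/def2-SVP to ωB97M-V/def2-TZVP//B3LYP-D3(BJ)/def2-SVP, in electronic energy in the gas phase, raises the barrier, counted from the minimum at the reactant end of the path, by 4.0 kcal/mol.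

Then we write down the barriers themselves, in the same order of levels: with the saddle point and the minima on both sides kept as optimised at B3LYP-D3(BJ)/def2-SVP, the barrier in electronic energy above the minimum at the reactant end of the path in the gas phase comes to 79.0 kcal/mol at B3LYP-D3(BJ)/def2-SVP, 78.7 kcal/mol at B3LYP/def2-SVP, 83.0 kcal/mol at M06-2X/def2-TZVP and 83.0 kcal/mol at ωB97M-V/def2-TZVP.

That leaves the two ends of the path. How does the product minimum stand against the reactant minimum? At the geometry's own level we find a reaction energy of 19.2 kcal/mol in electronic energy between the minima at the two ends of the path at B3LYP-D3(BJ)/def2-SVP in the gas phase. The first single point yields a reaction energy of 19.0 kcal/mol in electronic energy between the minima at the two ends of the path at B3LYP/def2-SVP//B3LYP-D3(BJ)/def2-SVP in the gas phase. After that comes a reaction energy of 15.8 kcal/mol in electronic energy between the minima at the two ends of the path at M06-2X/def2-TZVP//B3LYP-D3(BJ)/def2-SVP in the gas phase. The board closes with a reaction energy of 16.0 kcal/mol in electronic energy between the minima at the two ends of the path at ωB97M-V/def2-TZVP//B3LYP-D3(BJ)/def2-SVP in the gas phase.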